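I begin with what the forecaster could see. It had the two reactants, `[O:5]=[CH2:3]` and `CO[N:4](O)[CH2:9]C`, and the single product `CO[N:4](O)[CH2:3][O:5][CH2:9]C`. It had the list of bonds that change. It had no number of any kind.

I read the structures myself. In the reactants N4 carries a hydroxy group, a methoxy group and the ethyl group whose methylene carbon is C9. In the product C3 is bonded to N4 and to O5, and O5 is bonded to C9. C3-N4 forms. C9-O5 forms. C9-N4 breaks. The reacting atoms C3, N4, C9 and O5 make a ring of four atoms at the saddle point.

Now the forecaster's reasoning. The forecaster pictured the nitrogen lone pair adding to C3 while the ethyl group shifts to O5. The forecaster reasoned that C9 would have to look like a five-coordinate carbon, held between N4 and O5. It reasoned that the orbital on the migrating carbon could not overlap well with both neighbours at once. The small ring was expected to force awkward angles at all four atoms. On the barrier, the forecaster concluded that such an alkyl transfer should be costly. The forecaster thought that the two oxygen groups on N4 would matter only in a secondary way. It thought that the methyl group on C9 would help C9 carry some positive charge. The forecaster judged that the attack on C3 should be easy next to the migration. On geometry, the forecaster expected C9 to stand symmetrically between N4 and O5, with both partial bonds guessed at the same length. On position, the forecaster assumed a mildly exothermic step, and it inferred that the transition state should be central.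

Now the calculation. I take the geometry before anything else. The saddle point shows lengths of 1.54 Å for C3-N4 and 2.20 Å for C9-O5 and 2.18 Å for C9-N4 at the transition state.

Next I want bond orders. A word on what they mean: the charges are IAO charges and the bond orders are of Wiberg's kind, in the IAO basis, at B3LYP-D3(BJ)/def2-SVP on the data set's geometries. The calculation gives a bond order of 0.84 for C3-N4 at the transition state, a bond order of 0.37 for C9-O5 and a bond order of 0.37 for C9-N4. The carbonyl bond shows a bond order of 1.19 for C3-O5. On how far each has come: C3-N4 stands at 86% of its change in bond order, and C9-N4 stands at 63% of its change in bond order. For the new bond to oxygen, C9-O5 stands at 39% of its change in bond order. Over all of them, the three forming and breaking bonds have made 63% of their change in bond order on average. The charges at the two heteroatoms come next: the calculation gives a charge of -0.61 e on O5 and a charge of 0.17 e on N4.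

Now I need energies. The convention: what follows is electronic energy at B3LYP-D3/TZVP in the gas phase wherever nothing else is named, with each barrier counted from the separate reactants, each as the data set optimised it on its own. The energies are the RGD1 data set's own, at B3LYP-D3/TZVP; the set assigned the saddle point to this reaction with a trained classifier and reports no path followed from it at a DFT level; bond orders and charges are ours, at B3LYP-D3(BJ)/def2-SVP on the data set's geometries. For the climb the calculation gives a barrier of 58.8 kcal/mol in electronic energy at B3LYP-D3/TZVP in the gas phase (above the separate reactants, each as the data set optimised it on its own). Between the two sides it gives a reaction energy of -9.5 kcal/mol in electronic energy at B3LYP-D3/TZVP in the gas phase (between the molecules of the two sides, each as the data set optimised it on its own). For the way back it gives a 68.2 kcal/mol reverse barrier in electronic energy at B3LYP-D3/TZVP in the gas phase (above the product as the data set optimised it on its own).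

Now the verdicts, one at a time. On the height: the blind forecast of 48.0 kcal/mol for the barrier in electronic energy at B3LYP-D3/TZVP in the gas phase (above the separate reactants, each as the data set optimised it on its own) came out 10.8 kcal/mol too low. On the new bond at the migrating carbon: the blind forecast of 2.05 Å for C9-O5 at the transition state came out 0.15 Å too short, which counts as a hit. On the old bond at the migrating carbon: the forecast of 2.05 Å for C9-N4 came out 0.13 Å too short, which counts as a hit. On where the saddle point stands: the blind forecast that the transition state would be central does not hold: this is a late transition state.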